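Let us put the two partners on the board and read what is drawn. The three-atom partner is `[CH:5]#[N+:8][NH-:1]`: a terminal carbon C5 bearing one hydrogen, a central nitrogen N8 with a formal positive charge, and a terminal nitrogen N1 with one hydrogen and a formal negative charge. The other partner is `C[C:9](C)=[CH:3]C=O`. Its alkene carbon C9 carries two methyl groups, and its alkene carbon C3 carries one hydrogen and the aldehyde group. We have a doubly methylated end and an aldehyde-bearing end.

The product is `C[C:9]1(C)[NH:1][N:8]=[CH:5][C@@H:3]1C=O`, a ring of five atoms. Reading round it, C9 is bonded to N1, N1 to N8, N8 to C5, C5 to C3, and C3 back to C9. Two new bonds are needed. C5-C3 forms, joining the carbon terminus to the aldehyde-bearing carbon. N1-C9 forms, joining the nitrogen terminus to the dimethyl carbon. Within the partners, C5-N8 drops to a double bond, and C3-C9 drops to a single bond. At the transition state the reacting atoms form a ring of five atoms, and the aldehyde carbonyl group is s-cis to the reacting C3-C9 double bond.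

What do we want to know? How long are the two new contacts where the bond changes start, and what is the energy there? Where on the path does the transition state lie? How high is the barrier? And what do the two new bonds look like at the product end?

Two conventions go in the corner of the board. For the electronic bookkeeping, bond orders are Wiberg bond orders in the IAO basis and charges are IAO charges. For the energetics, energies are given in electronic energy at B3LYP-D3(BJ)/def2-SVP in the gas phase, unless something else is named, and a barrier is counted from the complex of the two partners.

We start at the reactant end, and we look at the two gaps, carbon to carbon and nitrogen to carbon. In the calculation, 2% into the stretch of the path in which the bonds change, the electronic energy at B3LYP-D3(BJ)/def2-SVP in the gas phase stands at 6.9 kcal/mol above the complex of the two partners; C5-C3 is 2.78 Å long (bond order 0.04), N1-C9 is 2.60 Å long (0.07).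

Next we ask for the top of the profile and its place on the path. According to the computed path, the transition state lies at 35% of the stretch of the path in which the bonds change. In terms of bond progress, judged by how far the bond changes have come, the transition state is early. As for the overall form, the path runs in one stage.

How high is that top? The path's own geometry level gives a barrier in electronic energy above the complex of the two partners at B3LYP-D3(BJ)/def2-SVP in the gas phase that comes to 12.2 kcal/mol. A single-point energy on the same geometry yields a barrier in electronic energy above the complex of the two partners at ωB97M-V/def2-TZVP//B3LYP-D3(BJ)/def2-SVP in the gas phase that comes to 13.0 kcal/mol.

Now we walk over the top and on toward the ring. What we look at is again the same pair of contacts, C5-C3 and N1-C9, and the energy relative to our zero. At the product end of the computed path, 97% into the stretch of the path in which the bonds change, the electronic energy at B3LYP-D3(BJ)/def2-SVP in the gas phase stands at 38.2 kcal/mol below the complex of the two partners; C5-C3 is 1.64 Å long (bond order 0.91), N1-C9 is 1.58 Å long (0.90).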